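`CCOC(=O)/[CH:8]=[CH:6]/[CH2:3][Se@:7](C)=[O:1]`

C8-O1 and C3-Se7 are the two bonds at stake in `CCOC(=O)/[CH:8]=[CH:6]/[CH2:3][Se@:7](C)=[O:1]>>CCOC(=O)[C@H:8]([CH:6]=[CH2:3])[O:1][Se:7]C`. As drawn, from left to right, this step is a [2,3]-sigmatropic rearrangement of an allylic sulfoxide or selenoxide (the Mislow-Evans type).

What is the starting molecule? It is an ethyl ester in which the alkene carbon C8 bears the ester group and is joined by a trans double bond to C6. C6 carries the methylene carbon C3, and C3 is bonded to Se7. Se7 is a stereocentre that bears a methyl group and a double bond to O1.

Which bonds change? C8-O1 forms and C3-Se7 breaks. C6-C3 rises to a double bond, C8-C6 drops to a single bond, and Se7-O1 drops to a single bond. The carbon that bears selenium in the reactant, C3, and the carbon that bears oxygen in the product, C8, stand at opposite ends of the three-carbon chain of C3, C6 and C8.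

What does the product look like? C8 is a stereocentre that bears a hydrogen, the ester group, O1 and C6. C6 and C3 make up a vinyl group with a methylene end. O1 links C8 to Se7, and Se7 has two bonds, to O1 and to its methyl group.

The barriers told here are electronic energies, all at B3LYP-D3(BJ)/def2-SVP; no structure was relaxed in a solvent model: each such model acts on the gas-phase geometries as they are; each barrier stands above the reactant at its lowest located minimum. From the gas phase to a conductor-like polarizable continuum model of acetonitrile this step's barrier goes from 8.9 kcal/mol to 12.5 kcal/mol: a change of +3.6 kcal/mol. Across the 157 steps counted in this class, the barrier shifts by a median of +2.8 kcal/mol, in eight of ten steps by +1.9 kcal/mol to +3.4 kcal/mol; this step belongs to those counted and lies above that span. If a further step of this class is in question, the barrier in the conductor-like model of acetonitrile is estimated as the one in the gas phase plus 2.8 kcal/mol; the margin that goes with the estimate is 0.9 kcal/mol (so far does the span reach from its median); the margin is on the shift alone, not on how true the continuum model is. With this step's own numbers the rule reads 8.9 kcal/mol plus 2.8 kcal/mol, or 11.7 kcal/mol; the barrier computed in the conductor-like model of acetonitrile is 12.5 kcal/mol, and that leaves 0.8 kcal/mol, inside the margin; had nothing been added, 3.6 kcal/mol would lie between the two; the margin goes by the span's longer side, so a step past the end that lies nearer the median may still be inside it. With the geometries unchanged, a better level, ωB97M-V/def2-TZVP, gives this step a gas-phase barrier of 17.7 kcal/mol.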